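The ring in which the bonds change at the transition state has five atoms, the transition state is exo, and the reaction as drawn shows where those atoms come from: `C=C/[CH:7]=[N+:8](/C)[CH2-:4].C[Se][CH:3]=[CH2:6]>>C=C[C@H:7]1[N:8](C)[CH2:4][CH2:6][C@H:3]1[Se]C`.

Which atoms does each partner bring? Three come from `C=C/[CH:7]=[N+:8](\[CH2-:4])C`, a chain running C7, N8, C4. C7 carries a vinyl group and a double bond to N8. N8 carries a methyl group and the formal positive charge. C4 is a methylene end with the formal negative charge. The other two come from `[CH2:6]=[CH:3][Se]C`: C3 and C6, linked by a double bond. C3 carries the methylselanyl group, and C6 is a bare methylene end.

Which end meets which? The labels pair the carbon with the vinyl group with the carbon that holds selenium, and the two methylene ends with each other. C7-C3 forms. C4-C6 forms. These are the two new bonds of the step, and each one ties an end of the chain to a carbon of the partner's double bond.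

What happens to the bonds already there? C7-N8 drops to a single bond. C3-C6 drops to a single bond. N8-C4 is drawn as a single bond on both sides of the arrow. The double bond of the vinyl group is drawn unchanged.

What stands at the end? The product is `C=C[C@@H:7]1[C@H:3]([Se]C)[CH2:6][CH2:4][N:8]1C`, a pyrrolidine, whose saturated ring of five atoms runs N8, C4, C6, C3, C7. N8 keeps its methyl group and carries no formal charge, and neither does C4. C7 has the vinyl group and C3 the methylselanyl group on neighbouring ring positions, and each of these two carbons bears four different substituents.

How high is the barrier to this ring closure?

No structure was relaxed in a solvent: each number there rests on single points at the gas-phase geometries and is set against the gas phase; energies are electronic, at B3LYP-D3(BJ)/def2-SVP, the barrier counted from the complex of the two partners; 0.5 kcal/mol or less counts as about the same. For this exo closure the calculation gives a barrier of 6.1 kcal/mol in the gas phase.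

The conductor-like model lowers the barrier by 0.2 kcal/mol in acetonitrile and lowers it by 0.1 kcal/mol in toluene: both count as about the same as in the gas phase. SMD lowers the barrier by 1.0 kcal/mol in acetonitrile and lowers it by 0.6 kcal/mol in toluene. For acetonitrile SMD leaves the barrier 0.8 kcal/mol below the conductor-like model's, the larger of the two gaps between the models.

Charges are IAO charges. The labelled atoms are C7, N8 and C4 of the chain and C3 and C6 of the vinyl group on selenium, and the bonds that change at them are the new C7-C3 and C4-C6, along with C7-N8 and C3-C6, each drawn double in the reactants and single in the product, and N8-C4, drawn single throughout. Signs aside, the labelled atoms bear 0.14 e less charge at the transition state than at the reactant end of the path. Take 100 steps computed alike whose labelled atoms bear over 0.10 e less charge, signs aside, at the transition state: acetonitrile in the conductor-like model lowers the barrier in 31 of them, leaves it about the same in 36 and raises it in 33; this step is among the 36 with about the same barrier; in SMD acetonitrile lowers this step's barrier.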